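Question: for the substitution `[SH-:3].CO[CH2:5][Br:7]>>CO[CH2:5][SH:3].[Br-:7]`, how high is the barrier, how long are the two changing bonds at the transition state, and where on the path does that transition state lie?

The forecaster could see the drawn structures, the two bonds that change, and the method and medium of the calculation. It could see none of the computed numbers. The structures show an anion with its formal charge on sulfur and a bromide whose carbon also carries a methoxy group and two hydrogens. S3-C5 forms and C5-Br7 breaks, and bromide leaves with the negative charge. To fix the names, partner A is `[SH-:3]`, which bears S3, and partner B is `CO[CH2:5][Br:7]`, which bears C5 and Br7.

The forecaster reasoned that the anion would approach C5 from the side opposite the bromine. It thought that the lone pairs of the neighbouring oxygen could feed electron density toward C5 as the bromide departs, and that this should bring the barrier down. The forecaster judged sulfur nucleophile and bromide leaving group to be a soft, matched pair, which should also keep the barrier down. Against this, the forecaster argued that counting from the complex would take the energy of association out of the balance, and that the continuum should hold the anion well enough to push the barrier up. From the oxygen's help the forecaster inferred a stretched bond to bromine and a long contact from sulfur to carbon, and it expected the two lengths to be close to each other. The forecaster thought the reaction should release energy, yet it concluded from the like extensions that the transition state would be central.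

Now the calculation, beginning with geometry. The bond to the leaving group comes up as the opening item. The optimised path shows C5-Br7 at 2.08 Å at the reactant end of the path, and at the saddle point it has C5-Br7 at 2.49 Å at the transition state. The forecast of 2.50 Å for C5-Br7 came out 0.01 Å too long, which counts as a hit.

The other changing bond is the one from sulfur to carbon. The saddle point has S3-C5 at 3.00 Å, and the path ends with S3-C5 at 1.86 Å at the product end of the path. On this distance, the blind forecast of 2.55 Å for S3-C5 at the transition state came out 0.45 Å too short.

Lengths alone do not say how far each bond has changed, and bond orders serve for that. A word on definitions: by bond order is meant the Wiberg bond order in the IAO basis, by charge the IAO charge, at B3LYP-D3(BJ)/ma-def2-SVP (with p functions on hydrogen). The optimised saddle point carries a bond order of 0.16 for S3-C5 at the transition state and a bond order of 0.44 for C5-Br7. In terms of progress, S3-C5 stands at 16% of its change in bond order, while C5-Br7 stands at 48% of its change in bond order. Accordingly, C5-Br7 is further along than S3-C5 at the transition state. The charges can be followed from one point of the path to the other. The leaving atom is found as Br7 with a charge of -0.25 e at the reactant end of the path and as Br7 with a charge of -0.64 e at the transition state. Sulfur appears as S3 with a charge of -1.05 e at the reactant end of the path and as S3 with a charge of -0.93 e at the transition state. Between the fragments, partner A has given up 0.14 e of charge at the transition state.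

How is the climb divided between the two partners? For the energies a convention is needed: barriers are counted from the complex of the two partners; the geometries were optimised in that medium too; unless something else is named they are given in electronic energy, in a conductor-like polarizable continuum model of acetonitrile, at ωB97M-V/def2-TZVP//B3LYP-D3(BJ)/ma-def2-SVP (with p functions on hydrogen). Counted from the free molecules at the level of the geometries, the 0.0 kcal/mol of electronic energy to distort partner A, the 6.0 kcal/mol of electronic energy to distort partner B and the electronic interaction energy of -4.1 kcal/mol between them add up to the barrier of 1.9 kcal/mol in electronic energy above the separated molecules at B3LYP-D3(BJ)/ma-def2-SVP (with p functions on hydrogen) in a conductor-like polarizable continuum model of acetonitrile.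

What remains of the energy question is the barrier from the complex. Here the computed result is a 5.8 kcal/mol barrier in electronic energy above the complex of the two partners at ωB97M-V/def2-TZVP//B3LYP-D3(BJ)/ma-def2-SVP (with p functions on hydrogen) in a conductor-like polarizable continuum model of acetonitrile. As for the height, the blind forecast of 12.0 kcal/mol for the barrier in electronic energy above the complex of the two partners at ωB97M-V/def2-TZVP//B3LYP-D3(BJ)/ma-def2-SVP (with p functions on hydrogen) in a conductor-like polarizable continuum model of acetonitrile came out 6.2 kcal/mol too high. Across the whole step the calculation finds a reaction energy of -28.8 kcal/mol in electronic energy between the minima at the two ends of the path at ωB97M-V/def2-TZVP//B3LYP-D3(BJ)/ma-def2-SVP (with p functions on hydrogen) in a conductor-like polarizable continuum model of acetonitrile.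

The closing part of the question is the place of the transition state on the path. Over both bonds, the two forming and breaking bonds have made 32% of their change in bond order on average at the transition state. The blind forecast that the transition state would be central does not hold: the transition state is early.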